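`Br[c:2]1[n:5][n:1][cH:8][n:9][n:3]1.CO[C:7]#[CH:10]`

Two bonds have to be made, C2-C7 and C8-C10, and you find both in the reaction as drawn: `Br[c:2]1[n:5][n:1][cH:8][n:9][n:3]1.CO[C:7]#[CH:10]>>CO[C:7]1=[CH:10][C@@H:8]2[N:1]=[N:5][C@@:2]1(Br)[N:3]=[N:9]2`. As drawn, from left to right, this step is a Diels-Alder reaction of an azine with an alkyne. And which bonds have to be broken? As drawn, no pair of atoms comes apart. What are the molecules? One is a tetrazine, a six-membered ring of four nitrogens and two carbons. Going round it you meet C2, N5, N1, C8, N9 and N3; C2 carries bromine and C8 carries hydrogen. The other is an alkyne: C7 carries a methoxy group through its oxygen, and C10 carries hydrogen. What does the product look like? It is a bicycle with C2 and C8 as bridgeheads, and three bridges of two atoms each run between them: C7 and C10, N5 and N1, N3 and N9. The new bond C2-C7 ties the bromine-bearing carbon to the methoxy-bearing one, and the new bond C8-C10 ties the two carbons that carry hydrogen. C7-C10 drops to a double bond. C2-N3, C2-N5, N1-C8 and N9-C8 each drop to a single bond. N3-N9 and N5-N1 each rise to a double bond. Each reaction energy is taken between the separate, relaxed molecules of the two sides; the two levels differ in how the energy is computed, not in the structures: the geometries are those of B3LYP-D3(BJ)/def2-SVP; electronic energies in the gas phase are used throughout. For this step the calculation gives a reaction energy of -44.3 kcal/mol at M06-2X/def2-TZVP and of -48.1 kcal/mol at ωB97M-V/def2-TZVP; the shift is -3.8 kcal/mol. For this class (182 counted steps), the same change of level shifts the reaction energy by -3.1 kcal/mol in the median, by -4.0 kcal/mol to -2.2 kcal/mol in eight of ten; among those counted, this step lies inside that span. As to a further step of the class, the class's rule gives that step's reaction energy at ωB97M-V/def2-TZVP as the one at M06-2X/def2-TZVP less 3.1 kcal/mol, give or take 0.9 kcal/mol, as far as that span reaches from the median; what the margin covers is the shift's spread among the counted steps, not the error of either level. This step by the rule: -44.3 kcal/mol less 3.1 kcal/mol comes to -47.4 kcal/mol; at ωB97M-V/def2-TZVP the calculation gives -48.1 kcal/mol; the two values lie 0.7 kcal/mol apart, inside the margin; if the 3.1 kcal/mol is left out, the gap comes to 3.8 kcal/mol.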